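Let us put both reactions on the board. The first is `CS(=O)(=O)[N:7]=[N+:6]=[N-:4].CC(C)(C)OC[C:3]#[CH:8]>>CC(C)(C)OC[c:3]1[n:7](S(C)(=O)=O)[n:6][n:4][cH:8]1`, and the second is `N#CC[N:7]=[N+:6]=[N-:4].CC(C)(C)OC[C:3]#[CH:8]>>CC(C)(C)OC[c:3]1[n:7](CC#N)[n:6][n:4][cH:8]1`. The alkyne `[CH:8]#[C:3]COC(C)(C)C` is the same in both, with an ether-bearing methylene on C3 and a hydrogen on C8. Each azide has three nitrogens in a row, N7, N6 and N4, and the one thing we vary stands on N7. In `CS(=O)(=O)[N:7]=[N+:6]=[N-:4]` that atom carries a methylsulfonyl group, bound directly through sulfur. In `N#CC[N:7]=[N+:6]=[N-:4]` it carries a cyanomethyl group, with a methylene between N7 and the cyano group. The change therefore sits on an atom that gains a bond: N7-C3 forms, and N4-C8 forms. The drawn product has a ring of five atoms, three nitrogens and two carbons.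

From these structures the forecaster reasoned that the barrier would hang on how well the azide could accept electron density from the triple bond. A sulfonyl group directly on N7 was expected to pull strongly on the azide unit. The forecaster thought the cyano group would act much more weakly through its methylene spacer. The forecaster concluded that the methylsulfonyl member would have the lower barrier, and it judged how wide the gap would be.

What follows is electronic energy at ωB97M-V/def2-TZVP on geometries from B3LYP-D3(BJ)/def2-SVP in the gas phase, with each barrier counted from the separated molecules, wherever nothing else is named. On the direction of the effect, the blind forecast that the methylsulfonyl member would have the lower barrier does not hold: the barrier in electronic energy above the separated molecules at ωB97M-V/def2-TZVP//B3LYP-D3(BJ)/def2-SVP in the gas phase for the cyanomethyl member, 13.4 kcal/mol, is lower than that for the methylsulfonyl member, 16.6 kcal/mol. The blind forecast of 3.0 kcal/mol for the gap by which the methylsulfonyl member would lie below the other, both barriers taken in electronic energy above the separated molecules at ωB97M-V/def2-TZVP//B3LYP-D3(BJ)/def2-SVP in the gas phase, came out 6.2 kcal/mol too large. From one member to the other, the barrier in electronic energy above the separated molecules at ωB97M-V/def2-TZVP//B3LYP-D3(BJ)/def2-SVP in the gas phase of the methylsulfonyl member lies 3.2 kcal/mol above that of the cyanomethyl member.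

Now we look inside the two transition states. By bond order is meant the Wiberg bond order in the IAO basis, by charge the IAO charge, at B3LYP-D3(BJ)/def2-SVP. We start with N7 itself, the atom that carries the change. At that atom, the charge on N7 at the transition state of the cyanomethyl member, -0.22 e, is more positive than that at the transition state of the methylsulfonyl member, -0.47 e. What about N7-C3 and N4-C8, the two bonds that form? For these bonds and the remaining reacting atoms, the two members are about the same in the share of its change in bond order that N7-C3 has made, the share of its change in bond order that N4-C8 has made, the charge on N4, the charge on C3 and the charge on C8, all at the transition state. Within the cyanomethyl member, at the transition state of the cyanomethyl member, N4-C8 and N7-C3 are about equally far along. Where do these saddle points stand on the path? The transition state is early in both members.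

And where does each step end? At the drawn ring, the reaction energy in electronic energy between the separate, relaxed molecules of the two sides at ωB97M-V/def2-TZVP//B3LYP-D3(BJ)/def2-SVP in the gas phase for the cyanomethyl member, -79.3 kcal/mol, is lower than that for the methylsulfonyl member, -68.3 kcal/mol. We close with one pair of barriers: the barrier in electronic energy above the separated molecules at B3LYP-D3(BJ)/def2-SVP in the gas phase for the cyanomethyl member, 6.3 kcal/mol, and that for the methylsulfonyl member, 6.0 kcal/mol, are about the same.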